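`C/[N+:9]([CH2-:4])=[CH:7]/C.COC[N:1]=[CH2:3]`

Five atoms make the ring I have to follow: C4, N9 and C7 from one partner, N1 and C3 from the other. Here is the step as drawn: `C/[N+:9]([CH2-:4])=[CH:7]/C.COC[N:1]=[CH2:3]>>COC[N:1]1[CH2:4][N:9](C)[C@@H:7](C)[CH2:3]1`. As drawn, from left to right, this step is a 1,3-dipolar cycloaddition of an azomethine ylide to an imine.

I take the partners one at a time. One partner is `C/[N+:9]([CH2-:4])=[CH:7]/C`. N9 carries the formal positive charge and a methyl group. It is double-bonded to C7, and C7 holds a methyl group and a hydrogen. C4 is a methylene end with the formal negative charge, and it is bonded to N9. The other partner is `COC[N:1]=[CH2:3]`. N1 is double-bonded to C3, a methylene end, and N1 bears the methoxymethyl group. That much is settled.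

Now the bonds. Two bonds form: C7-C3 and C4-N1. C7-N9 drops to a single bond. C3-N1 drops to a single bond. The drawing ends at `COC[N:1]1[CH2:4][N:9](C)[C@@H:7](C)[CH2:3]1`. I walk round its five-membered ring. N1 is joined to C4, C4 to N9, N9 to C7, C7 to C3, and C3 back to N1. So C4 stands between the two nitrogens. C7 is drawn as a stereocentre. I am done with the drawing.

I need two conventions before I follow the path. Here the level is B3LYP-D3(BJ)/def2-SVP in the gas phase, energies are told in electronic energy and a barrier is measured from the complex of the two partners, save where something else is named. By bond order is meant the Wiberg bond order in the IAO basis, by charge the IAO charge.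

I look at C7 with C3, and at C4 with N1. Once 1% of the stretch of the path in which the bonds change lies behind, the electronic energy at B3LYP-D3(BJ)/def2-SVP in the gas phase has come to 1.2 kcal/mol above the complex of the two partners; C7-C3 measures 2.67 Å (bond order 0.12), C4-N1 measures 2.86 Å (0.08).

Where does the transition state lie? 35% of the stretch of the path in which the bonds change lies before the transition state. Its shape is endo.

How high is the transition state? The climb comes out as a barrier of 3.7 kcal/mol above the complex of the two partners, in electronic energy at B3LYP-D3(BJ)/def2-SVP in the gas phase. Beside it stands a barrier of 4.4 kcal/mol above the complex of the two partners, in electronic energy at ωB97M-V/def2-TZVP//B3LYP-D3(BJ)/def2-SVP in the gas phase.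

Is this transition state early or late? Early or late is judged here by the bond orders: on average the two forming bonds have come 26% of their way at the transition state (early under 40%, late over 60%), which makes it early; the place on the way, in per cent of the stretch, is a second measure. The path has a single stage.

What do C7-C3 and C4-N1 look like towards the close of the stretch? Once 97% of the stretch of the path in which the bonds change lies behind, the electronic energy at B3LYP-D3(BJ)/def2-SVP in the gas phase has come to 37.6 kcal/mol below the complex of the two partners; C7-C3 measures 1.59 Å (bond order 0.95), C4-N1 measures 1.59 Å (0.90). The path goes on beyond the point at 97% of that stretch: the energy there is still 12.6 kcal/mol above the minimum at the product end of the path. The step carries a -50.2 kcal/mol reaction energy between the minima at the two ends of the path, in electronic energy at B3LYP-D3(BJ)/def2-SVP in the gas phase.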